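The reactants `[H]/N=[C:6](/C)[O:8][CH2:4]C` and `[H]/N=[C:6](/C)[O:8][CH:4](C)C(C)C` share one core. C6 carries a methyl group and a nitrogen and is joined through O8 to C4, and C4 bears a methyl group and H4. The remaining position on C4 holds a hydrogen in the hydrogen member and an isopropyl group in the isopropyl member. The step of the hydrogen member is `[H]/N=[C:6](/C)[O:8][CH2:4]C>>C[CH:4]=[O:8].[H]/N=[CH:6]/C`. In both members H4 moves from C4 to C6: C6-H4 forms, C4-H4 and C6-O8 break, and C4-O8 rises to a double bond. The reacting atoms form a ring of four atoms at the transition state. The varied group therefore sits on an atom that loses a bond, and C4 ends as the carbonyl carbon of the aldehyde `CC=O` in one member and of the ketone `CC(=O)C(C)C` in the other.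

The forecaster reasoned that H4 would leave C4 as a hydride and that C4 would have to bear positive charge in the transition state. It argued that the extra alkyl group on C4 would stabilise that charge. The forecaster expected the ketone to be a more stable carbonyl than the aldehyde, and it reasoned that part of that advantage would reach the barrier. The forecaster concluded that the isopropyl member would have the lower barrier and guessed the size of the gap.

Energies are given in electronic energy at ωB97M-V/def2-TZVP//B3LYP-D3(BJ)/def2-SVP in the gas phase, unless something else is named, and a barrier is counted from the minimum at the reactant end of the path. On the direction of the effect, the blind forecast that the isopropyl member would have the lower barrier holds: the barrier in electronic energy above the minimum at the reactant end of the path at ωB97M-V/def2-TZVP//B3LYP-D3(BJ)/def2-SVP in the gas phase for the isopropyl member, 80.0 kcal/mol, is lower than that for the hydrogen member, 85.8 kcal/mol. The blind forecast of 3.0 kcal/mol for the gap by which the isopropyl member would lie below the other, both barriers taken in electronic energy above the minimum at the reactant end of the path at ωB97M-V/def2-TZVP//B3LYP-D3(BJ)/def2-SVP in the gas phase, came out 2.8 kcal/mol too small. From the hydrogen member to the isopropyl member, the barrier in electronic energy above the minimum at the reactant end of the path at ωB97M-V/def2-TZVP//B3LYP-D3(BJ)/def2-SVP in the gas phase of the isopropyl member lies 5.8 kcal/mol below that of the hydrogen member.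

The two transition states can now be read bond by bond. The bond orders are of Wiberg's kind, in the IAO basis, at B3LYP-D3(BJ)/def2-SVP. The bond to ask about at the varied carbon is C4-H4. In length, C4-H4 at the transition state of the hydrogen member, 1.33 Å, and that bond at the transition state of the isopropyl member, 1.35 Å, are about the same, and in bond order, the share of its change in bond order that C4-H4 has made at the transition state of the hydrogen member, 48%, and that at the transition state of the isopropyl member, 52%, are about the same. H4 is bound for C6, and the new bond there is C6-H4. C6-H4 at the transition state of the hydrogen member, 1.45 Å, is longer than that bond at the transition state of the isopropyl member, 1.41 Å, while the share of its change in bond order that C6-H4 has made at the transition state of the hydrogen member, 37%, and that at the transition state of the isopropyl member, 40%, are about the same. There remains C6-O8, written O8-C6 for the isopropyl member. The hydrogen member has C6-O8 at 1.96 Å at the transition state of the hydrogen member, and the isopropyl member has O8-C6 at 1.93 Å at the transition state of the isopropyl member. The share of its change in bond order that C6-O8 has made at the transition state of the hydrogen member, 70%, and the share of its change in bond order that O8-C6 has made at the transition state of the isopropyl member, 70%, are about the same.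

Within the hydrogen member, at the transition state of the hydrogen member, C6-H4 is less advanced than C6-O8, and at the transition state of the hydrogen member, C6-O8 is further along than C4-H4. Within the isopropyl member, O8-C6 is further along than C6-H4 at the transition state of the isopropyl member, and O8-C6 is further along than C4-H4 at the transition state of the isopropyl member. Along the path, the transition state is central in both members. The products close the step: the reaction energy in electronic energy between the minima at the two ends of the path at ωB97M-V/def2-TZVP//B3LYP-D3(BJ)/def2-SVP in the gas phase for the isopropyl member, 9.7 kcal/mol, is lower than that for the hydrogen member, 16.1 kcal/mol.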